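`FC(F)(F)C[C@@:1]1([Cl:9])[N:6]=[N:2]1`

The bonds to account for are C1-N6, C1-N2 and N6-N2, in the reaction `FC(F)(F)C[C@@:1]1([Cl:9])[N:6]=[N:2]1>>FC(F)(F)C[C:1][Cl:9].[N:6]#[N:2]`. As drawn, from left to right, this step is a loss of dinitrogen from a diazirine to a carbene. The reactant `FC(F)(F)C[C@@:1]1([Cl:9])[N:6]=[N:2]1` holds a ring of three atoms: C1, N2 and N6. Within that ring, N6 and N2 are joined by a double bond, and each of them is joined to C1 by a single bond. The two nitrogen atoms carry no other substituent. C1 is the one carbon of the ring, and it bears two other groups: the chlorine atom Cl9 and a methylene carbon. C1 bears no hydrogen. The methylene carbon carries two hydrogens and is joined to a trifluoromethyl group. Read outward, the chain runs from C1 to the methylene carbon and on to the carbon with the three fluorine atoms, which stands two bonds from C1. The atoms that react are thus C1, N2 and N6, with the chlorine directly on C1 and the methylene carbon next to it.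

C1-N6 breaks and C1-N2 breaks in the same step, and these are the two bonds marked as broken. No bond forms between atoms that were apart in the reactant. N6-N2 rises to a triple bond, and the two nitrogen atoms leave as `[N:6]#[N:2]`. The other product is `FC(F)(F)C[C:1][Cl:9]`, in which C1 has two neighbours, Cl9 and the methylene carbon, where the reactant gave it four. C1-Cl9 is drawn as a single bond on both sides of the arrow. Neither product carries a formal charge, and the reactant carries none either. One molecule stands on the left of the arrow and two stand on the right. Counting atoms across the arrow, the carbene keeps all three carbons, both hydrogens, all three fluorine atoms and the chlorine, and dinitrogen takes the two nitrogen atoms. Energies are electronic, at B3LYP-D3(BJ)/def2-SVP in the gas phase, counted from the minimum at the reactant end of the path; how far a bond has come means the share made of its change in Wiberg bond order between the path's two ends. The barrier comes to 34.8 kcal/mol, the reaction energy to +12.9 kcal/mol. The saddle point in numbers: C1-N6 2.08 Å (bond order 0.49) and C1-N2 1.77 Å (bond order 0.62). At the saddle point the two breaking bonds have come 42% of their way on the mean; its class, 54 steps computed alike, has a median of 37%, with eight of ten from 31% to 42%: this step lies at the upper edge of that span, within a point of its end. Of these steps the half with a reaction energy of +2.2 kcal/mol or under has its saddle points at a median of 35%, the other half at 41%: in this class the bonds have come less far at the saddle points of the steps with the lower reaction energies; this step is of the half with the higher reaction energies. Its class beside two others computed alike, in the order of their median reaction energies; each gives that median and the median of how far the bonds have come at the saddle points: 177 steps of the kind an epoxidation of an alkene by a peracid (the Prilezhaev reaction): -53.6 kcal/mol, 27%; 32 steps of the kind a cycloreversion of a primary ozonide to a carbonyl oxide and a carbonyl compound: -10.1 kcal/mol, 54%; this step's own class, 54 steps: +2.2 kcal/mol, 37%. A next step of this step's class has 6 points to allow for around the class's median: eight of ten or more of its steps keep within that; less far the lower that next step's reaction energy. At the more reliable ωB97M-V/def2-TZVP the median reaction energy for this step's class would be about -3 kcal/mol in place of +2.2 kcal/mol, so over half of the steps counted for it are downhill, not uphill.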